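Start with the groups at the reacting atoms, as drawn in `CC(C)(C)[c:7]1[n:11][n:2][cH:9][n:3][n:5]1.C[C:8]#[CH:10]>>CC(C)(C)[C@:7]12[N:11]=[N:2][C@H:9]([N:3]=[N:5]1)[C:8](C)=[CH:10]2`: C7 carries a tert-butyl group, C9 a hydrogen, C8 a methyl group and C10 a hydrogen. As drawn, from left to right, this step is a Diels-Alder reaction of an azine with an alkyne. The azine, `CC(C)(C)[c:7]1[n:11][n:2][cH:9][n:3][n:5]1`, is a six-membered ring of four nitrogens and two carbons; C7 and C9 stand opposite each other in it, C7 between N5 and N11, C9 between N3 and N2. The alkyne is propyne, `[CH:10]#[C:8]C`. On the product side, C7-C10 is a new bond, joining the ring carbon that bears the tert-butyl group to the alkyne carbon that bears hydrogen. C9-C8 is the other new bond, joining the ring carbon that bears hydrogen to the alkyne carbon that bears the methyl group. Two bonds form and none breaks. Three two-atom bridges link C7 and C9 in the product, `C[C:8]1=[CH:10][C@:7]2(C(C)(C)C)[N:5]=[N:3][C@H:9]1[N:2]=[N:11]2`: N11-N2 and N5-N3, each of which rises to a double bond, and C10-C8, a triple bond in the alkyne and a double bond here. C7-N5, C7-N11, N3-C9 and N2-C9 each drops to a single bond.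

The energies are electronic, in the gas phase; a reaction energy is the difference between the separate, relaxed molecules of the two sides; the two levels differ in how the energy is computed, not in the structures: the geometries are those of B3LYP-D3(BJ)/def2-SVP. For this step the calculation gives a reaction energy of -36.7 kcal/mol at M06-2X/def2-TZVP and of -39.7 kcal/mol at ωB97M-V/def2-TZVP; the shift is -3.0 kcal/mol. For this class (182 counted steps), the median shift is -3.1 kcal/mol and eight of ten fall between -4.0 kcal/mol and -2.2 kcal/mol; this step, one of those counted, lies inside that span. For a further step in this class, the reaction energy at ωB97M-V/def2-TZVP is estimated as the one at M06-2X/def2-TZVP less 3.1 kcal/mol, with a margin of 0.9 kcal/mol, as far as that span reaches from the median; it is the shift's spread that the margin measures: how near either level comes to the true value is another matter. Applied to this step, the rule turns -36.7 kcal/mol into -39.8 kcal/mol (less 3.1 kcal/mol), where ωB97M-V/def2-TZVP gives -39.7 kcal/mol; the difference, 0.1 kcal/mol, is inside the margin; without the median shift the two values lie 3.0 kcal/mol apart.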